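How far along its path does the saddle point of this step lie, and where does that stand among steps of its kind: `C[N:8]([SiH3:7])[C:5](OC1CCC1)=[O:6]>>C/[N:8]=[C:5](\OC1CCC1)[O:6][SiH3:7]`?

Let us take the bonds that have to be made and broken, atom by atom. Si7-O6 forms and Si7-N8 breaks. Those are the two bonds drawn as new or lost. Two other bonds stay in place and change their order: N8-C5 rises to a double bond, and C5-O6 drops to a single bond.

Without the labels, the reactant is `CN([SiH3])C(=O)OC1CCC1` and the product is `C/N=C(/O[SiH3])OC1CCC1`. As drawn, from left to right, this step is a 1,3-shift of a silyl group from nitrogen to oxygen.

Now look at what sits on each reacting atom. In the reactant, N8 has three neighbours: a methyl group, Si7 and C5. Si7 belongs to the silyl group and bears three hydrogens, with N8 as its one other neighbour. C5 is a carbonyl carbon. It holds O6 by a double bond and N8 by a single bond, and its third neighbour is a second oxygen. The molecule is therefore a carbamate, and its nitrogen carries no hydrogen. That second oxygen bears a cyclobutyl group. The ring of this group has four carbons. The oxygen and its ring appear in neither list of bonds made or broken, and they stand unchanged on both sides of the arrow.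

Turn to the product. N8 now has two neighbours, the methyl group and C5, and it is joined to C5 by a double bond. C5 still has three neighbours: N8, O6 and the oxygen with the cyclobutyl group. O6 has two neighbours, C5 and Si7, where the reactant gave it one. Si7 keeps its three hydrogens and now sits on O6.

N8 and O6 are both bonded to C5 in the reactant and in the product, so the silyl group passes between two atoms that share one neighbour. Neither structure joins Si7 directly to C5, and neither bears a formal charge.

At B3LYP-D3(BJ)/def2-SVP in the gas phase: electronic energies, counted from the minimum at the reactant end of the path; a bond's progress is the share made of its change in Wiberg bond order between the path's two ends. This step's barrier is 19.4 kcal/mol and its reaction energy +12.8 kcal/mol. At the saddle point Si7-O6 measures 1.93 Å (bond order 0.45) and Si7-N8 measures 2.02 Å (bond order 0.45). On the mean the two forming and breaking bonds have come 55% of their way at the saddle point; the 46 steps of its class computed alike show a median of 51%, eight of ten between 48% and 55%: this step lies at the upper edge of that span. Of these steps the half with a reaction energy of +9.2 kcal/mol or under has its saddle points at a median of 49%, the other half at 53%: in this class the bonds have come less far at the saddle points of the less uphill steps; this step is of the more uphill half. Three classes, computed alike and ordered by their median reaction energies, each with that median and, behind it, the median of how far the bonds have come at its saddle points: 166 steps of the kind a 1,3-dipolar cycloaddition of a nitrile ylide to an alkene: -61.9 kcal/mol, 23%; 68 steps of the kind a [2+2] cycloaddition of two ketenes to a cyclobutane-1,3-dione: -27.8 kcal/mol, 39%; this step's own class, 46 steps: +9.2 kcal/mol, 51%. At the more reliable ωB97M-V/def2-TZVP the median reaction energy for the 1,3-dipolar cycloaddition of a nitrile ylide to an alkene would be about -70 kcal/mol in place of -61.9 kcal/mol.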